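In `CC(=O)[N-:3][N+:9](C)=[CH2:2].CO/[CH:5]=[CH:7]/C>>CO[C@H:5]1[N:3](C(C)=O)[N:9](C)[CH2:2][C@@H:7]1C`, C2-C7 and N3-C5 are the two bonds to make, C2-N9 drops to a single bond, and C7-C5 drops to a single bond. As drawn, from left to right, this step is a 1,3-dipolar cycloaddition of an azomethine imine to an alkene. One partner is `[CH2:2]=[N+:9](C)[N-:3]C(C)=O`. Its N9 carries a methyl group and the formal positive charge, and a double bond ties it to C2, a methylene end with two hydrogens. Its N3, bonded to N9, carries an acetyl group and the formal negative charge. The other partner is `C/[CH:7]=[CH:5]/OC`, an alkene drawn trans across C5 and C7. C5 carries a methoxy group and one hydrogen, and C7 carries a methyl group and one hydrogen. The new C2-C7 bond joins the methylene end to the carbon with the methyl group. The new N3-C5 bond joins the nitrogen with the acetyl group to the carbon with the methoxy group. The product, `CO[C@@H:5]1[C@@H:7](C)[CH2:2][N:9](C)[N:3]1C(C)=O`, has a five-membered ring of C5, N3, N9, C2 and C7, and both formal charges are gone. Its ring has two neighbouring nitrogens, N3 and N9, and two stereocentres, C5 and C7, each with four different groups. In this class two molecules meet at the saddle point; its barriers here are measured from the separated molecules, at B3LYP-D3(BJ)/def2-SVP, on that level's own geometries and harmonic frequencies, each gas ideal at 1 atm, 298.15 K. This step's numbers are for its endo transition state. Endo and exo go by the alkene's methyl group here, and not by its ether group. From electronic to Gibbs free energy a barrier adds three changes: zero-point energy, thermal enthalpy, and entropy times minus the temperature. This step has an electronic barrier of 7.1 kcal/mol; in free energy it stands at 21.3 kcal/mol: a correction of +14.2 kcal/mol. The entropy term alone comes to +13.5 kcal/mol: at the saddle point two molecules move as one unit, and free motion has turned into vibration. Four in five of 101 counted steps of the class show a correction from +13.8 kcal/mol to +15.4 kcal/mol, median +14.6 kcal/mol; this step's correction lies inside that range. With 14.6 kcal/mol added, the electronic barrier met the barrier in free energy within 0.8 kcal/mol in at least four of five counted steps; the same serves for a further step of the class. Here: 21.7 kcal/mol by the sum, 21.3 kcal/mol by the calculation: 0.4 kcal/mol apart, inside the margin.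

How often such an estimate holds was counted on some computed cases of the class; for further cases it may hold less often.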